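The methoxy member is `C[CH2:5][OH:8].COC(C)(C)[CH:6]=[O:1]>>C[CH:5]=[O:8].COC(C)(C)[CH2:6][OH:1]`, and the ethoxy member is `C[CH2:5][OH:8].CCOC(C)(C)[CH:6]=[O:1]>>C[CH:5]=[O:8].CCOC(C)(C)[CH2:6][OH:1]`. Each of the two reactions drawn here, read from left to right, is an uncatalysed transfer of two hydrogens from an alcohol to a carbonyl group.

The single change between the two structures lies in the aldehyde: the methoxy member carries a methoxy group where the ethoxy member carries an ethoxy group. Everything else in the drawings is common to both reactions. The alcohol is ethanol, in which C5 bears a methyl group, H5 and the hydroxyl oxygen O8, and O8 bears H8. The aldehyde has its carbonyl carbon C6 double-bonded to O1; C6 also bears one hydrogen and is attached to a carbon that holds two methyl groups and the ether oxygen. The H5-C6 and H8-O1 bonds form, while the H5-C5 and O8-H8 bonds break. C5-O8 rises to a double bond, and C6-O1 drops to a single bond. The changed group stands on the carbon next to C6, and that carbon neither gains nor loses a bond. Ethanol becomes acetaldehyde. The aldehyde becomes a primary alcohol, with C6 bearing the former H5, O1 bearing the former H8, and the ether group still in place.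

The level B3LYP-D3(BJ)/def2-SVP and the gas phase hold for every barrier here; either member's barrier starts from the separated molecules; the geometries come from B3LYP-D3(BJ)/def2-SVP for both kinds of energy, the harmonic frequencies from the same level; at 1.0 kcal/mol or less a gap counts as too close to call; 298.15 K and 1 atm, ideal gas, are the conditions of the free energies; from two separated molecules a barrier in free energy also counts the free motion that is lost when the two move as one at the saddle point, which the electronic energy leaves out. The methoxy member comes to a barrier of 16.6 kcal/mol in electronic energy, the ethoxy member to one of 16.7 kcal/mol, a gap of 0.1 kcal/mol: too close to call. The methoxy member's barrier stands at 26.1 kcal/mol and the ethoxy member's at 28.1 kcal/mol in free energy; the methoxy member's is the lower by 2.0 kcal/mol. The change from electronic energy to free energy moves the methoxy member's barrier by +9.5 kcal/mol and the ethoxy member's by +11.4 kcal/mol; the gap, the ethoxy member's barrier less the methoxy member's, goes from +0.1 kcal/mol to +2.0 kcal/mol: a move of 1.9 kcal/mol. Taking the counted pairs of the class together, 250 pairs of 226 reactions, 9.8 kcal/mol is the median size of a barrier's move and 0.5 kcal/mol that of a gap's; eight of ten gaps move by 0.9 kcal/mol or less; of the 136 pairs whose gap is called in electronic energy, the order is kept in free energy by 110, turned round by none and too close to call for 26; this pair is one of those counted. Turning to a further pair of the class, what the gap is in electronic energy serves as the estimate in free energy, and 0.9 kcal/mol is what eight of ten keep within; the barriers themselves move at least twice as far: 9.8 kcal/mol in the median against 0.5 kcal/mol; how true the harmonic treatment is lies outside these numbers. With 1.9 kcal/mol, the move of this pair's gap lies beyond the 0.9 kcal/mol that eight of ten keep; in electronic energy the two are too close to call; in free energy the methoxy member has the lower barrier.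

How often such an estimate holds was counted on some computed cases of the class; for further cases it may hold less often.

On the same geometries the more reliable ωB97M-V/def2-TZVP gives electronic barriers of 25.7 kcal/mol for the methoxy member and 27.3 kcal/mol for the ethoxy member. By those values the methoxy member has the lower barrier.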